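`C[O:8][C:5]Cc1ccccc1Cl.C[SiH3:9]`

The bonds to be made and broken link C5, Si9 and H9 in `C[O:8][C:5]Cc1ccccc1Cl.C[SiH3:9]>>C[O:8][C@H:5](Cc1ccccc1Cl)[SiH2:9]C`. As drawn, from left to right, this step is an insertion of a singlet carbene into the Si-H bond of a hydrosilane. The left side holds two molecules, both drawn with no formal charge. The carbene `C[O:8][C:5]Cc1ccccc1Cl` has its reacting carbon at C5, a two-coordinate centre that bears no hydrogen. The methoxy oxygen O8 stands on C5. The other substituent on C5 is a benzyl group, and the ring of that group has a chlorine on the carbon next to the one that bears the methylene. The hydrosilane `C[SiH3:9]` is the partner of the carbene. Its silicon, Si9, bears a methyl group and three hydrogens, and H9 is one of these three. The right side holds one molecule, `C[O:8][C@H:5](Cc1ccccc1Cl)[SiH2:9]C`, which contains every atom of the two reactants. C5-Si9 is a new bond, joining the carbene carbon to silicon. C5-H9 is a new bond as well. Si9-H9 is lost, the one bond that breaks. Si9 bears two hydrogens in the product. C5 is four-coordinate there, and its four substituents are all different: the methoxy group, the chlorobenzyl group, the methylsilyl group and H9. The drawing gives C5 a defined configuration. The level is B3LYP-D3(BJ)/def2-SVP in the gas phase, for geometries and harmonic frequencies too; both reaction energies are differences between the separate, relaxed molecules of the two sides, product side less reactant side; the class is one in which two molecules become one. This step's reaction energy is -75.8 kcal/mol in electronic energy and -70.8 kcal/mol with zero-point energy: a correction of +5.0 kcal/mol. Every vibration keeps some energy even at absolute zero, its zero-point energy; where two molecules join, part of their translation and rotation turns into new vibrations, which add to the product side's zero-point energy. Across all classes, over 22,029 computed steps in which two molecules become one (none larger than 28 non-hydrogen atoms), the middle one of the corrections is +4.5 kcal/mol; four in five stay between +3.4 kcal/mol and +5.6 kcal/mol; where no class is known, add 4.5 kcal/mol to the electronic reaction energy and keep a margin of 1.1 kcal/mol. That margin comes from the classes counted, most of them cycloadditions, and holds less often outside them. Counting this class alone, 39 steps give a median correction of +5.0 kcal/mol, four in five between +4.4 kcal/mol and +5.6 kcal/mol; this step lies inside that range. The class's rule gives a further step's reaction energy with zero-point energy as its electronic reaction energy plus 5.0 kcal/mol, give or take 0.6 kcal/mol, as far as that range reaches from the median; such a margin covers the correction alone and says nothing of how accurate either reaction energy is. Worked on this step, the rule by the count of molecules gives -71.3 kcal/mol; computed: -70.8 kcal/mol; 0.5 kcal/mol apart, inside the count's margin of 1.1 kcal/mol. The class's rule on this step: -75.8 kcal/mol plus 5.0 kcal/mol gives -70.8 kcal/mol, which is the computed value to the tenth; here the class's rule comes nearer.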